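`C[C:7]#[CH:1].COc1ccc([S:5][OH:9])cc1`

The one position that changes in this series is the group on S5, and four groups are tried there: 4-methoxyphenyl, methyl, 4-(trifluoromethyl)phenyl and 4-pyridyl. The partner is the same alkyne each time, `C#CC`. The 4-methoxyphenyl case, drawn in full, is `C[C:7]#[CH:1].COc1ccc([S:5][OH:9])cc1>>COc1ccc([S@@:5]([C:7](C)=[CH2:1])=[O:9])cc1`. Its sulfur partner is `COc1ccc(SO)cc1`, and the other three are `CSO`, `OSc1ccc(C(F)(F)F)cc1` and `OSc1ccncc1`.

Read the drawing from left to right. On the left, O9 carries H9 and is bonded to S5. On the right, the former H9 is on C1, S5 has a new bond to C7, and O9 is doubly bonded to S5. All four members share this change: C1-H9 forms, C7-S5 forms and O9-H9 breaks, in the same step. C1-C7, drawn triple in the alkyne, is drawn double in the product.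

The varied group is bonded directly to S5, a reacting atom. Three members bring a ring there, joined through a ring carbon, and the methyl member brings none. Among the ring members, the place para to sulfur holds a methoxy group, a trifluoromethyl group or, in the 4-pyridyl member, the ring nitrogen itself.

For anyone planning this reaction, the questions are plain. How high is the barrier for each group, and what else changes from member to member along with it?

Energies are given in electronic energy at ωB97M-V/def2-TZVP//B3LYP-D3(BJ)/def2-SVP in the gas phase, unless something else is named, and a barrier is counted from the separated molecules. Start with two of the members: the barrier in electronic energy above the separated molecules at ωB97M-V/def2-TZVP//B3LYP-D3(BJ)/def2-SVP in the gas phase for the methyl member, 13.8 kcal/mol, is higher than that for the 4-methoxyphenyl member, 12.7 kcal/mol. The other two stand side by side as well: the barrier in electronic energy above the separated molecules at ωB97M-V/def2-TZVP//B3LYP-D3(BJ)/def2-SVP in the gas phase for the 4-(trifluoromethyl)phenyl member, 13.5 kcal/mol, and that for the 4-pyridyl member, 14.0 kcal/mol, are about the same. Across the series the calculation finds a range of 1.3 kcal/mol between the lowest and the highest value of the barrier in electronic energy above the separated molecules at ωB97M-V/def2-TZVP//B3LYP-D3(BJ)/def2-SVP in the gas phase in the series.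

Next, the reaction energy, one value per member. In rising order of the reaction energy in electronic energy between the separate, relaxed molecules of the two sides at ωB97M-V/def2-TZVP//B3LYP-D3(BJ)/def2-SVP in the gas phase: the 4-methoxyphenyl member, -30.5 kcal/mol, and the methyl member, -30.0 kcal/mol, about the same; the 4-(trifluoromethyl)phenyl member, -28.5 kcal/mol, and the 4-pyridyl member, -27.6 kcal/mol, about the same.

Then the hydrogen on its way from O9 to C1: where is it at the saddle point? The optimised structures have C1-H9 at 1.41 Å and O9-H9 at 1.19 Å at the transition state of the 4-methoxyphenyl member, and C1-H9 at 1.44 Å and O9-H9 at 1.17 Å at the transition state of the methyl member. The two remaining members show C1-H9 at 1.38 Å and O9-H9 at 1.22 Å at the transition state of the 4-(trifluoromethyl)phenyl member, and C1-H9 at 1.37 Å and O9-H9 at 1.22 Å at the transition state of the 4-pyridyl member.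

One scale serves for following the bonds through the reaction. Bond orders are Wiberg bond orders in the IAO basis, at B3LYP-D3(BJ)/def2-SVP. Where along the path does the saddle point stand? The transition state is central in all four members. Member by member, the three forming and breaking bonds have made 41% of their change in bond order on average at the transition state of the 4-methoxyphenyl member, and the three forming and breaking bonds have made 41% of their change in bond order on average at the transition state of the methyl member. For the two others, the three forming and breaking bonds have made 42% of their change in bond order on average at the transition state of the 4-(trifluoromethyl)phenyl member, and the three forming and breaking bonds have made 42% of their change in bond order on average at the transition state of the 4-pyridyl member.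

And C7-S5, the new bond to sulfur? C7-S5 stands at 40% of its change in bond order at the transition state of the 4-methoxyphenyl member, and C7-S5 stands at 44% of its change in bond order at the transition state of the methyl member. C7-S5 stands at 38% of its change in bond order at the transition state of the 4-(trifluoromethyl)phenyl member, and C7-S5 stands at 38% of its change in bond order at the transition state of the 4-pyridyl member.

How evenly do the bonds change within a member? The calculation arrives at a synchronicity of 0.99 at the transition state of the 4-methoxyphenyl member and a synchronicity of 0.96 at the transition state of the methyl member. The other two come with a synchronicity of 0.95 at the transition state of the 4-(trifluoromethyl)phenyl member and a synchronicity of 0.95 at the transition state of the 4-pyridyl member.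

Then take the two bonds to H9: at the transition state of the 4-methoxyphenyl member, O9-H9 and C1-H9 are about equally far along, and at the transition state of the methyl member, O9-H9 and C1-H9 are about equally far along. O9-H9 and C1-H9 are about equally far along at the transition state of the 4-(trifluoromethyl)phenyl member, and O9-H9 and C1-H9 are about equally far along at the transition state of the 4-pyridyl member.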